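In `C1O[C@H:7]([CH3:1])[C@@H:4]1[OH:6]>>C(O[CH:7]=[CH2:1])[CH:4]=[O:6].[H][H]` the bond to make is H1-H6, and the bonds to break are C1-H1, C7-C4 and O6-H6. A class here gathers steps in which the same bonds change; in this step a hydrogen-hydrogen bond forms, a carbon-carbon bond breaks, a carbon-hydrogen bond breaks, a hydrogen-oxygen bond breaks, a carbon-carbon single bond becomes a double bond and a carbon-oxygen single bond becomes a double bond; its fellow members are steps that start from one molecule, from two public data sets, recomputed here. In the steps of one class the same bonds change and the same ones share an atom; the members have at most 8 non-hydrogen atoms.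

The starting material `[CH3:1][C@H:7]1OC[C@H:4]1[OH:6]` is a single small molecule built on a four-membered ring of three carbons and one oxygen. Going round that ring from the oxygen, one meets C7, then C4, then an unlabelled methylene carbon, which closes back onto the oxygen. C7 carries a methyl group, whose carbon is C1, and H1 is one of the three hydrogens on that carbon. C4 carries a hydroxyl group, made up of O6 and H6. C7 and C4 are neighbours in the ring, each holds one hydrogen of its own, and both are stereocentres as drawn. C7-C4 is the ring bond that breaks, and the four-membered ring opens there. At the saddle point the reacting atoms H1, C1, C7, C4, O6 and H6 form a ring of six atoms. The products are molecular hydrogen, `[H][H]`, made from H1 and H6, and the open chain `[CH2:1]=[CH:7]OC[CH:4]=[O:6]`. C1-C7 rises to a double bond, which makes a vinyl group on the ether oxygen. C4-O6 rises to a double bond, which makes C4 an aldehyde carbon.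

Geometries from B3LYP-D3(BJ)/def2-SVP; on them electronic energies in the gas phase, barriers from the minimum at the reactant end of the path. This step's barrier is 70.9 kcal/mol at B3LYP/def2-SVP and 69.4 kcal/mol at B3LYP-D3(BJ)/def2-SVP: it moves by -1.5 kcal/mol. In its class, 42 steps computed alike, the same change comes to -1.5 kcal/mol in the median and to between -1.9 kcal/mol and -1.1 kcal/mol in eight of ten: this step lies inside that span. What to allow for on a next step of this class computed alike: 0.4 kcal/mol around the barrier at B3LYP/def2-SVP with the class's median added, as in eight of ten or more of these steps. With nothing added this step's barriers at B3LYP/def2-SVP and at B3LYP-D3(BJ)/def2-SVP lie 1.5 kcal/mol apart; adding the median gives 69.4 kcal/mol and leaves 0.0 kcal/mol: within the allowance. This step is one of the 42 steps counted. B3LYP-D3(BJ)/def2-SVP puts this step's barrier too low: on the same geometries ωB97M-V/def2-TZVP gives 79.1 kcal/mol.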